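A: Take the two drawn reactants, `CO[C:7]1=[CH:1][C:3](=O)[C@H:8]1C` and `CO[C:7]1=[CH:1][C:3](=O)[C@@H:8]1C`. Both are four-membered rings holding a ketone carbonyl, and they are mirror images of each other. C7 bears a methoxy group and is double-bonded to C1, which bears one hydrogen. C3 is the carbonyl carbon. C8 is the saturated carbon, joined to C3 and C7, and it bears a methyl group and one hydrogen.

B: Which bonds change?

A: The same set on both paths. C3-C8 breaks, C7-C8 rises to a double bond, C1-C7 drops to a single bond and C3-C1 rises to a double bond. The open chain ends in a ketene unit. One path is `CO[C:7]1=[CH:1][C:3](=O)[C@H:8]1C>>CO/[C:7]([CH:1]=[C:3]=O)=[CH:8]\C`, the other `CO[C:7]1=[CH:1][C:3](=O)[C@@H:8]1C>>CO/[C:7]([CH:1]=[C:3]=O)=[CH:8]/C`. The two paths are drawn from mirror images, but either enantiomer can take either path.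

B: With the same bonds changing, what tells the two apart?

A: The geometry of the C7-C8 double bond in the product, and each path goes by that name. The Z-alkene, `C/[CH:8]=[C:7](/[CH:1]=[C:3]=O)OC`, has the methyl on C8 cis to the methoxy group and trans to C1. The E-alkene, `C/[CH:8]=[C:7](\[CH:1]=[C:3]=O)OC`, has that methyl cis to C1.

B: What did the blind forecast expect from the structures alone?

A: The forecaster reasoned that the mirror-image reactants would share one energy and that all difference would arise at the transition state. Ring opening should turn the groups on C8 either outward or inward. The Z-alkene should arise with the methyl turning outward and the hydrogen inward. The E-alkene should require the methyl to swing inward past the forming ketene fragment. The forecaster reasoned that size and mild electron donation would both send the methyl outward. The forecaster expected that the Z-alkene path would have the lower barrier. The forecaster judged that a definite gap would separate the two barriers.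

B: And the energies?

A: What follows is electronic energy at ωB97M-V/def2-TZVP on geometries from B3LYP-D3(BJ)/def2-SVP in the gas phase wherever nothing else is named, with each barrier counted from the reactant at its lowest located minimum. The blind forecast that the Z-alkene path would have the lower barrier holds: the barrier in electronic energy above the reactant at its lowest located minimum at ωB97M-V/def2-TZVP//B3LYP-D3(BJ)/def2-SVP in the gas phase on the E-alkene path, 30.6 kcal/mol, is higher than that on the Z-alkene path, 27.4 kcal/mol.

B: And the size of the gap?

A: The blind forecast of 4.0 kcal/mol for the gap by which the Z-alkene path would lie below the other, both barriers taken in electronic energy above the reactant at its lowest located minimum at ωB97M-V/def2-TZVP//B3LYP-D3(BJ)/def2-SVP in the gas phase, came out 0.8 kcal/mol too large, which counts as a hit.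

B: Where does that leave the two paths side by side?

A: In the calculation, the barrier in electronic energy above the reactant at its lowest located minimum at ωB97M-V/def2-TZVP//B3LYP-D3(BJ)/def2-SVP in the gas phase of the Z-alkene path lies 3.2 kcal/mol below that of the E-alkene path. The Z-alkene path is favoured over the E-alkene path, of the paths computed.

B: What do the transition states look like? Take C3-C8, the bond that breaks.

A: By bond order is meant the Wiberg bond order in the IAO basis, at B3LYP-D3(BJ)/def2-SVP. The share of its change in bond order that C3-C8 has made at the E-alkene transition state, 61%, and that at the Z-alkene transition state, 58%, are about the same.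

B: And where does each transition state stand on its path?

A: The Z-alkene transition state is central, and the E-alkene transition state is late.

B: What about the two alkenes themselves?

A: Turning to the products, the reaction energy in electronic energy between the separate, relaxed molecules of the two sides at ωB97M-V/def2-TZVP//B3LYP-D3(BJ)/def2-SVP in the gas phase on the Z-alkene path, 7.5 kcal/mol, is higher than that on the E-alkene path, 4.8 kcal/mol.

B: And the barriers at the level of the geometries?

A: For those, the barrier in electronic energy above the reactant at its lowest located minimum at B3LYP-D3(BJ)/def2-SVP in the gas phase on the E-alkene path, 27.3 kcal/mol, is higher than that on the Z-alkene path, 23.8 kcal/mol.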